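`COC(OC)[C@H:2]([CH:6]=[CH2:8])[N+:4](C)(C)[O-:3]>>COC(OC)/[CH:2]=[CH:6]\[CH2:8][O:3][N:4](C)C`

`C[N+:4](C)([C@@H:2](c1ccccc1)[CH:6]=[CH2:8])[O-:3]>>C[N:4](C)[O:3][CH2:8]/[CH:6]=[CH:2]\c1ccccc1`

The two reactions shown share their class: either one, taken from left to right as drawn, is a [2,3]-Meisenheimer rearrangement of an allylic amine oxide.

The same bonds change in the dimethoxymethyl member and in the phenyl member, and the reacting atoms carry the same labels in both. On the left-hand side of each stands an amine oxide: N4 carries two methyl groups, O3 and C2, with a formal plus charge on N4 and a formal minus charge on O3. C2 also carries a vinyl group, made up of C6 and the terminal methylene carbon C8. On the right-hand side of each stands a neutral open chain in which O3 links N4 to C8. C8-O3 is the new bond, and C2-N4 is gone. C6-C2 rises to a double bond, and C8-C6 drops to a single bond. The one group changed sits on C2: in the dimethoxymethyl member a carbon bearing two methoxy groups and one hydrogen, in the phenyl member a benzene ring joined through one ring carbon. On the left-hand side this group stands directly on C2, the carbon bonded to N4. On the right-hand side it stands on C2 again, now a carbon of the double bond, and C6 lies between C2 and C8.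

The same structures, those optimised in the gas phase, are used in both media; lower means more negative or less positive, and a lower member is named only where the two differ by more than 1.0 kcal/mol; the four reaction energies are electronic energies, computed at B3LYP-D3(BJ)/def2-SVP; right-hand side less left-hand side, taken between the reactant and the product, each at its lowest located minimum: that is either member's reaction energy.

For the reaction energy in the gas phase the calculation returns -16.1 kcal/mol for the dimethoxymethyl member and -17.8 kcal/mol for the phenyl member: a difference of 1.7 kcal/mol, and the phenyl member lies lower.

In a conductor-like polarizable continuum model of acetonitrile the dimethoxymethyl member shows a reaction energy of -9.5 kcal/mol, the phenyl member one of -11.3 kcal/mol: the phenyl member is lower in reaction energy by 1.8 kcal/mol.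

Subtracting the dimethoxymethyl member's reaction energy from the phenyl member's gives the energy of a formal exchange: the phenyl member's reaction forwards, the dimethoxymethyl member's backwards.

On going from the gas phase to the conductor-like model of acetonitrile the reaction energy of the dimethoxymethyl member shifts by +6.6 kcal/mol, the one of the phenyl member by +6.5 kcal/mol; the difference between the two changes by 0.1 kcal/mol, from -1.7 kcal/mol to -1.8 kcal/mol.

The count for this class covers 128 pairs built from 81 reactions: a pair's difference changes by a median of 0.8 kcal/mol, against 6.6 kcal/mol for a reaction energy alone, both as sizes; in eight pairs out of ten the change is 1.3 kcal/mol or less; of 81 pairs with a lower member in the gas phase, that member is still the lower in the conductor-like model of acetonitrile in 72, the other one in none, and the call is too close in 9; the pairs counted for the class include this pair.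

For a pair of the class that was not counted, the difference in the gas phase is kept as the estimate in the conductor-like model of acetonitrile, with 1.3 kcal/mol either way covering eight cases out of ten; in 72 of the 81 ranked pairs the lower member stays the same; for a single reaction energy the median shift is 6.6 kcal/mol: at least twice a difference's 0.8 kcal/mol; agreement between the two settings is counted; the accuracy of the continuum model is a separate matter.

Carried over unchanged, this pair's difference would be off by 0.1 kcal/mol, within the 1.3 kcal/mol allowed; in the gas phase as in the conductor-like model of acetonitrile, the lower reaction energy belongs to the phenyl member.

How often such an estimate holds was counted on some computed cases of the class; for further cases it may hold less often.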